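Start from what is drawn: `O=C1C=C[C@H]([C@@H]2[C@H]([C@H](C([C@H](O2)CO)=C)[OH:7])O)C(N1)=O.O=[C:1]([n+:5]1ccc(N2CCCC2)cc1)C(C)C.O=C(C)[O-:9]>>C1(=O)[C@@H]([C@@H]2[C@H]([C@@H]([O:7][C:1](=O)C(C)C)C(=C)[C@H](O2)CO)O)C=CC(N1)=O.[OH:9]C(=O)C.N1(c2cc[n:5]cc2)CCCC1`. Left side: the substrate, with a secondary hydroxyl O7-H7 on its ring; the isobutyryl pyrrolidinopyridinium, a cation whose acyl carbon C1 is bonded to the ring nitrogen N5; and the acetate, an anion with O9 as its charged oxygen. Right side: the ester at O7, a neutral acid with the former H7 on O9, and the neutral pyridine with N5 free of C1. Reading across, O7-C1 forms, H7-O9 forms, C1-N5 breaks and O7-H7 breaks.

As drawn, the step is an acyl transfer from an acyl pyridinium ion to an alcohol, with a carboxylate taking the proton.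

The forecaster was given the structures, the changing bonds, the method and the questions, and no number. In the gas phase the forecaster expected a tightly bound ion pair on the left. It reasoned that charges would cancel as neutral products appeared, and that this should ease the step. The isobutyryl branching next to C1 should hinder approach by a secondary oxygen, and that would raise the barrier somewhat. The forecaster thought the pyrrolidino donor would make the cation less electrophilic, and that the pyridine would remain a decent leaving group.

Then the transition state. The forecaster reasoned that H7 should be largely on the acetate there because O7 would become a strong enough nucleophile only as it gained alkoxide character. Acetate in the gas phase should also be a powerful base. H7-O9 should therefore be only slightly longer than a normal acid hydroxyl bond. C1-N5 should stretch substantially as C1 pyramidalised. The forecaster argued that density pushed in by O7 should expel the good leaving group.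

Now the calculation. OrbMol v2 (a neural network potential) gave both geometries and energies. The potential imitates ωB97M-V/def2-TZVPD. The electronic energies were corrected by a small network trained on similar steps at the potential's target DFT level. For the energies, gas-phase electronic energy is meant, measured from the minimum on the reactant side; at the reactant end the molecules lie together as a single complex. In the calculation the step has a -4.1 kcal/mol reaction energy between the minima at either end, with the products still together as one complex. This step carries an activation barrier of 15.6 kcal/mol. The blind forecast of 11.0 kcal/mol for the barrier lies 4.6 kcal/mol under the calculated value. The barrier is counted from one conformer and arrangement of the partners, and a lower one may exist.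

Next, the geometry. Bond orders are of Wiberg's kind, by GFN2-xTB. The optimised saddle point carries an O7-C1 distance of 1.83 Å in the transition state, set beside O7-C1 of length 1.36 Å at the end of the path. The same contact has a bond order of 0.43 for O7-C1 at the saddle. On the hydroxyl, the two pictures give O7-H7 of length 0.99 Å in the path's first minimum and an O7-H7 distance of 1.32 Å in the transition state. Its bond order term is a bond order of 0.26 for O7-H7.

On the acetate side, O9 holds the former H7 with a bond order of 0.57 for H7-O9. The computed distances are an H7-O9 distance of 0.98 Å in the path's last minimum and an H7-O9 distance of 1.11 Å at the transition state. The guess of 1.12 Å for H7-O9 is 0.01 Å longer than the calculated value.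

Now the pyridine nitrogen: C1 and N5 share a bond order of 0.80 for C1-N5. The two pictures give C1-N5 measuring 1.47 Å in the path's first minimum and a C1-N5 distance of 1.54 Å in the transition state. The guess of 1.80 Å for C1-N5 is 0.26 Å longer than the calculated value. Zero-point energy is not part of the electronic energies, and a hydrogen moves in this step. Not drawn is a hydrogen bond at all three points, from a hydroxyl hydrogen that stays on its atom to an oxygen (two bonds from O9). At the end of this path the pyridine has left the carbon; a shallow tetrahedral adduct on the way is not ruled out at the reference level.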